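Let us begin with the molecule as drawn, `C[C:6](=O)[C@@:5]1(C)[CH:7]=[CH:8][C:4](C(=O)C(F)(F)F)=[CH:1]1`. The ring has five carbons. C5 is its saturated carbon, and it carries a methyl group and an acetyl group, whose carbonyl carbon is C6. The ring neighbours of C5 are C7 and C1. C1 is double bonded to C4, and C4 bears the trifluoroacetyl group. C7 is double bonded to C8, and C8 carries a hydrogen. You can already see that the two neighbours of C5 differ: C1 stands right next to the carbon with the trifluoroacetyl group, and C7 stands two ring bonds away from it.

Where can the acetyl group go? It has two neighbouring carbons to move to, and each gives a path. The shift to the remote carbon is `C[C:6](=O)[C@@:5]1(C)[CH:7]=[CH:8][C:4](C(=O)C(F)(F)F)=[CH:1]1>>C[C:6](=O)[C@@H:7]1[C:5](C)=[CH:1][C:4](C(=O)C(F)(F)F)=[CH:8]1`. Here C6-C7 forms and C6-C5 breaks. C5-C1 rises to a double bond, C7-C8 drops to a single bond, C8-C4 rises to a double bond and C4-C1 drops to a single bond. The shift towards the group is `C[C:6](=O)[C@:5]1(C)[CH:7]=[CH:8][C:4](C(=O)C(F)(F)F)=[CH:1]1>>C[C:6](=O)[C@@H:1]1[C:5](C)=[CH:7][CH:8]=[C:4]1C(=O)C(F)(F)F`. This drawing starts from the mirror image of the reactant shown above, but either enantiomer can take either path. Here C6-C1 forms and C6-C5 breaks. C5-C7 rises to a double bond, C8-C7 drops to a single bond, C4-C8 rises to a double bond and C1-C4 drops to a single bond. The methyl group stays on C5 in both products, and the new saturated carbon carries the acetyl group and a hydrogen.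

What would you guess from these structures? The forecaster reasoned that the acetyl carbon would accept electron density and that the ring would take on negative charge at the transition state. It thought that this charge would gather on the two bridged carbons and on the carbon opposite the bridged bond. On the remote shift the opposite carbon would be C4, and the trifluoroacetyl group there should stabilize that charge. On the shift towards the group the opposite carbon would be C8, and C4 would sit at a node. The forecaster also expected that an acetyl group arriving on C1 would pay an energy cost next to the trifluoroacetyl group. The forecaster expected that the shift to the remote carbon would have the lower barrier, and it guessed a size for the gap.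

Unless something else is named, an energy here is an electronic energy at ωB97M-V/def2-TZVP on geometries from B3LYP-D3(BJ)/def2-SVP in the gas phase, and a barrier is counted from the reactant at its lowest located minimum. The blind forecast that the shift to the remote carbon path would have the lower barrier does not hold: the barrier in electronic energy above the reactant at its lowest located minimum at ωB97M-V/def2-TZVP//B3LYP-D3(BJ)/def2-SVP in the gas phase on the shift towards the group path, 24.6 kcal/mol, is lower than that on the shift to the remote carbon path, 27.9 kcal/mol. As for the size of the separation, the blind forecast of 3.0 kcal/mol for the gap by which the shift to the remote carbon path would lie below the other, both barriers taken in electronic energy above the reactant at its lowest located minimum at ωB97M-V/def2-TZVP//B3LYP-D3(BJ)/def2-SVP in the gas phase, came out 6.3 kcal/mol too large.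

In the calculation, the barrier in electronic energy above the reactant at its lowest located minimum at ωB97M-V/def2-TZVP//B3LYP-D3(BJ)/def2-SVP in the gas phase of the shift towards the group path lies 3.3 kcal/mol below that of the shift to the remote carbon path. Of the two routes out of this molecule, the shift towards the group path is favoured over the shift to the remote carbon path, of the paths computed.

How far has each bond come at the two transition states? For these questions, bond orders are Wiberg bond orders in the IAO basis and charges are IAO charges, at B3LYP-D3(BJ)/def2-SVP. C6-C7 stands at 37% of its change in bond order at the transition state of the shift to the remote carbon path, and C6-C5 stands at 63% of its change in bond order. C6-C5 is further along than C6-C7 at the transition state of the shift to the remote carbon path. Now turn to the other path: C6-C1 stands at 33% of its change in bond order at the transition state of the shift towards the group path, and C6-C5 stands at 57% of its change in bond order. At the transition state of the shift towards the group path, C6-C5 is further along than C6-C1. Set the bond that both paths break side by side, and you find that the share of its change in bond order that C6-C5 has made at the transition state of the shift to the remote carbon path, 63%, is larger than that at the transition state of the shift towards the group path, 57%.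

Where on the path do the two saddle points stand? The transition state is central in both paths.

And the charges on the atoms of the bond that breaks? The two paths are about the same in the charge on C6 and the charge on C5, all at the transition state.

What do you see with the method used for the geometries? The barrier in electronic energy above the reactant at its lowest located minimum at B3LYP-D3(BJ)/def2-SVP in the gas phase on the shift to the remote carbon path, 25.0 kcal/mol, is higher than that on the shift towards the group path, 21.1 kcal/mol.

And the two products? The reaction energy in electronic energy between the separate, relaxed molecules of the two sides at ωB97M-V/def2-TZVP//B3LYP-D3(BJ)/def2-SVP in the gas phase on the shift to the remote carbon path, -2.3 kcal/mol, is higher than that on the shift towards the group path, -6.1 kcal/mol.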